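A: On the left of `C/[C:3](=[CH:4]/[C:2](C(F)(F)F)=[O:1])[O:6][C:5](=O)c1cccnc1>>C[C:3](/[CH:4]=[C:2](/C(F)(F)F)[O:1][C:5](=O)c1cccnc1)=[O:6]`, C3 carries a methyl group and O6, and its neighbour C4 carries one hydrogen. C2 carries the trifluoromethyl group and the carbonyl oxygen O1.

B: And C5?

A: C5 is the carbonyl carbon of an ester. It has its own doubly bonded oxygen, a pyridine ring and a single bond to O6. O6 stands on C3, and C3 is doubly bonded to C4.

B: How many carbons link O1 and O6 on the left?

A: Three: C2, C4 and C3. O1 is a ketone oxygen there, and O6 is the ester oxygen.

B: What is different on the right?

A: C5, with its pyridine ring, now stands on O1. O1-C5 forms and O6-C5 breaks. One acyl group passes from one oxygen to the other.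

B: Then the chain between the two oxygens has to change as well.

A: It does. C3-O6 rises to a double bond, so C3 becomes a ketone carbon that keeps its methyl group. C2-C4 rises to a double bond, and C4-C3 drops to a single bond. O1-C2 drops to a single bond, so C2 now carries the trifluoromethyl group and the ester oxygen O1.

B: So the two sides are isomers. On the left the ketone carbon bears the trifluoromethyl group, and on the right it bears the methyl group. The ester oxygen stands on a doubly bonded carbon on both sides.

A: Yes, and C4 keeps its one hydrogen throughout.

B: How high is the barrier to this acyl shift?

A: Energies are electronic, at B3LYP-D3(BJ)/def2-SVP; the barrier is counted from the minimum at the reactant end of the path; each number in a solvent rests on single points at the gas-phase geometries and is set against the gas phase; 0.5 kcal/mol or less counts as about the same. The calculation finds a barrier of 15.4 kcal/mol in the gas phase.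

B: For acetonitrile, the conductor-like model raises the barrier by 0.8 kcal/mol; SMD raises it by 0.6 kcal/mol.

A: For toluene, the conductor-like model raises the barrier by 0.4 kcal/mol; SMD raises it by 0.2 kcal/mol: both count as about the same as in the gas phase.

B: In the conductor-like model the barrier comes out about the same in acetonitrile and in toluene: 0.4 kcal/mol apart.

A: By charge is meant the IAO charge.

B: The labelled atoms as drawn are O1, C2, C4, C3, O6 and the carbonyl carbon C5; at them O1-C5 forms, O6-C5 breaks, C2-C4 and C3-O6 each rise to a double bond, and O1-C2 and C4-C3 each drop to a single bond.

A: The labelled atoms bear 0.16 e more charge, whatever its sign, at the transition state than at the reactant end of the path. Take 100 steps computed alike whose labelled atoms bear over 0.10 e more charge, signs aside, at the transition state: acetonitrile in the conductor-like model lowers the barrier in 62 of them, leaves it about the same in 21 and raises it in 17; this step is among the 17 with the higher barrier; in SMD acetonitrile raises this step's barrier.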